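`CC(C)O[C:5]1=[C:6](Cl)[C@H:1]2CC[C@@H:4]1[C:3]2=[O:2]`

Study notes on this step. The isopropoxy group sits on C5 and the chlorine on C6, the two ends of the double bond. C1 stands next to C6 and C4 next to C5, and each of them carries one hydrogen. C3, the carbonyl carbon bearing O2, is a one-carbon bridge between C1 and C4, and two methylene carbons link C1 and C4 on the other side. The step as drawn is `CC(C)O[C:5]1=[C:6](Cl)[C@H:1]2CC[C@@H:4]1[C:3]2=[O:2]>>CC(C)O[C:5]1=[CH:4]CC[CH:1]=[C:6]1Cl.[C-:3]#[O+:2]`.

The step drawn here, read from left to right, is a cheletropic loss of carbon monoxide from a cyclic ketone to a diene.

Reading the drawing: C1-C3 and C4-C3 break, C1-C6 and C5-C4 rise to double bonds, and C6-C5 drops to a single bond. C3 leaves with O2 as carbon monoxide.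

The forecaster reasoned that the one-carbon bridge pinches the angle at C3 and compresses the angles at C1 and C4. It reasoned that this primes the carbonyl group to leave. The forecaster thought the oxygen on C5 would ease electron release into the forming diene. The forecaster judged the chlorine mildly withdrawing and conjugating. Both groups should lower the barrier a little against an unsubstituted parent. The forecaster expected an easy step at mild temperature.

For the energy of the whole step, the forecaster reasoned that three things would favour the products: release of the pinched bridge, the carbon monoxide triple bond and the conjugated diene. It reasoned that losing the two carbon-carbon single bonds would count against them. The forecaster expected a clearly downhill step.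

Note for later: what follows is electronic energy at ωB97M-V/def2-TZVP on geometries from B3LYP-D3(BJ)/def2-SVP in the gas phase wherever nothing else is named, with each barrier counted from the reactant at its lowest located minimum.

The first stop is the bare electronic energy, where the calculation places a 38.5 kcal/mol barrier in electronic energy above the reactant at its lowest located minimum at ωB97M-V/def2-TZVP//B3LYP-D3(BJ)/def2-SVP in the gas phase. The blind forecast of 16.0 kcal/mol for the barrier in electronic energy above the reactant at its lowest located minimum at ωB97M-V/def2-TZVP//B3LYP-D3(BJ)/def2-SVP in the gas phase came out 22.5 kcal/mol too low.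

Zero-point energy is the vibrational energy that a molecule keeps even at absolute zero. Going from electronic energy to electronic energy with zero-point energy at B3LYP-D3(BJ)/def2-SVP in the gas phase lowers the barrier, counted from the reactant at its lowest located minimum, by 2.6 kcal/mol. That leaves a 35.9 kcal/mol barrier in electronic energy with zero-point energy above the reactant at its lowest located minimum at ωB97M-V/def2-TZVP//B3LYP-D3(BJ)/def2-SVP in the gas phase. Enthalpy comes next, with a 36.3 kcal/mol barrier in enthalpy above the reactant at its lowest located minimum at ωB97M-V/def2-TZVP//B3LYP-D3(BJ)/def2-SVP in the gas phase. For free energy, the harmonic treatment gives a 35.2 kcal/mol barrier in free energy (harmonic, 1 atm) above the reactant at its lowest located minimum at ωB97M-V/def2-TZVP//B3LYP-D3(BJ)/def2-SVP in the gas phase. The low-mode treatment gives a 35.5 kcal/mol barrier in free energy (low modes after Grimme, 1 atm) above the reactant at its lowest located minimum at ωB97M-V/def2-TZVP//B3LYP-D3(BJ)/def2-SVP in the gas phase. The standard state is the remaining switch: the harmonic treatment yields a 35.2 kcal/mol barrier in free energy (harmonic, 1 M) above the reactant at its lowest located minimum at ωB97M-V/def2-TZVP//B3LYP-D3(BJ)/def2-SVP in the gas phase. The low-mode treatment then yields a 35.5 kcal/mol barrier in free energy (low modes after Grimme, 1 M) above the reactant at its lowest located minimum at ωB97M-V/def2-TZVP//B3LYP-D3(BJ)/def2-SVP in the gas phase.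

From where is the climb counted? Up to here, every barrier has started from the reactant at its lowest located minimum. The minimum at the reactant end of the path is a starting point of its own, and there the calculation has a 37.9 kcal/mol barrier in electronic energy above the minimum at the reactant end of the path at ωB97M-V/def2-TZVP//B3LYP-D3(BJ)/def2-SVP in the gas phase.

Now to where the step leads. The step ends on a reaction energy in electronic energy between the minima at the two ends of the path at ωB97M-V/def2-TZVP//B3LYP-D3(BJ)/def2-SVP in the gas phase that comes to 4.1 kcal/mol. It also carries a reaction energy in electronic energy between the minima at the two ends of the path at B3LYP-D3(BJ)/def2-SVP in the gas phase that comes to 5.7 kcal/mol. It comes with a reaction energy in electronic energy between the separate, relaxed molecules of the two sides at ωB97M-V/def2-TZVP//B3LYP-D3(BJ)/def2-SVP in the gas phase that comes to 7.4 kcal/mol. The blind forecast of -16.0 kcal/mol for the reaction energy in electronic energy between the separate, relaxed molecules of the two sides at ωB97M-V/def2-TZVP//B3LYP-D3(BJ)/def2-SVP in the gas phase came out 23.4 kcal/mol too low.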